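Question: which bonds change in this step, and what is each molecule on its two sides? A cyclobutane carbon bears a positively charged nitrogen with a negatively charged oxygen on it, as well as a dioxolane ring, and the ring methylene next to that carbon carries hydrogens: `C[N+:7](C)([O-:1])[C@@:9]1(C2OCCO2)CC[CH2:8]1>>C[N:7](C)[OH:1].C1COC([C:9]2=[CH:8]CC2)O1`. As drawn, from left to right, this step is a Cope elimination.

The reactant, `C[N+:7](C)([O-:1])[C:9]1(C2OCCO2)CC[CH2:8]1`, is a tertiary amine oxide, with a formal positive charge on N7 and a formal negative charge on O1. C9, the ring carbon bonded to N7, also holds the acetal carbon of the dioxolane ring, so it has no hydrogen. C8 is the ring methylene bonded to C9, and H8 is one of its two hydrogens. In the drawing, the path from O1 to H8 runs through N7, C9 and C8.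

The product side has two neutral molecules. One is dimethylhydroxylamine, `C[N:7](C)[OH:1]`, in which O1 on N7 holds H8, and neither atom has a formal charge. The other is a cyclobutene, `[CH:8]1=[C:9](C2OCCO2)CC1`, with the dioxolane ring on C9. New on the product side is H8-O1. Gone are H8-C8 and C9-N7. C8-C9 rises to a double bond.

Geometries, harmonic frequencies and energies are all computed at B3LYP-D3(BJ)/def2-SVP in the gas phase; a reaction energy here is the product side's energy less the reactant side's, taken between the separate, relaxed molecules of the two sides; in this class one molecule becomes two; 298.15 K, every species an ideal gas at 1 atm. This step's reaction energy is 14.2 kcal/mol in electronic energy and -3.6 kcal/mol in free energy: a correction of -17.8 kcal/mol. -14.9 kcal/mol is the entropy term by itself: splitting one molecule into two trades vibration for translation and rotation; the remaining -2.9 kcal/mol of the correction comes from zero-point energy and thermal enthalpy. Class aside, over 8,144 computed steps in which one molecule becomes two, none larger than 24 non-hydrogen atoms, the median correction is -15.1 kcal/mol, four in five from -17.1 kcal/mol to -13.3 kcal/mol; so a step of no known class is estimated by its electronic reaction energy less 15.1 kcal/mol, with 2.0 kcal/mol as the margin. That margin comes from the steps counted, most of which lose a small molecule, and does not hold for every class: many steps that split a molecule take off about 18 kcal/mol. Counting this class alone, 66 steps give a median correction of -17.1 kcal/mol, four in five between -18.4 kcal/mol and -16.2 kcal/mol; this step's own correction lies inside that range. On a further step of the class the estimate of the reaction energy in free energy is its electronic reaction energy less 17.1 kcal/mol, give or take 1.3 kcal/mol, that range's farthest reach from its median; both margins are on the correction between the two kinds of energy, neither on the level's own error. For this step the coarser estimate is -0.9 kcal/mol, the computed value -3.6 kcal/mol: 2.7 kcal/mol away, outside the coarser rule's margin of 2.0 kcal/mol. With the class known, 14.2 kcal/mol less 17.1 kcal/mol comes to -2.9 kcal/mol, which leaves 0.7 kcal/mol to the computed -3.6 kcal/mol, inside the class's margin of 1.3 kcal/mol; on this step the class's rule is the closer of the two.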